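`CC(=O)O[C:5]1=[CH:8][CH2:6][C:3](=O)[O:7][CH2:9]1`

An acetoxy group sits on C5, and C5 is doubly bonded to C8. Next to C5 stands C9, a methylene that carries the ring oxygen O7. Next to C8 stands C6, a second methylene, and it is tied to C3, the carbonyl carbon. C3 bears its own carbonyl oxygen and is also bonded to O7. The reactant `CC(=O)O[C:5]1=[CH:8][CH2:6][C:3](=O)[O:7][CH2:9]1` therefore holds a six-membered ring.

What comes apart in this step? C6-C3 breaks and C9-O7 breaks. C6-C8 rises to a double bond, C5-C9 rises to a double bond, and C3-O7 rises to a double bond. C8-C5 drops to a single bond. The ring leaves as two molecules, the diene `[CH2:6]=[CH:8][C:5](=[CH2:9])OC(C)=O`, which keeps the acetoxy group on C5, and carbon dioxide `O=C=O`.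

What should one expect from these structures alone? The forecaster reasoned that a pericyclic fragmentation would pass through a single cyclic transition state with no intermediate, so the path should run in one stage. It thought C9-O7 should lead, since this bond from alkyl carbon to ring oxygen would be the weaker of the two. Stretching it should build positive character at C9, which the forecaster expected the allylic system and, mistakenly, the ester oxygen on C5 to share: that oxygen sits on the middle carbon of the allyl unit, and resonance carries the charge only to C8. Breaking C6-C3 would get less help from a plain methylene, so this bond should lag. The forecaster reasoned that two separated products would lie close to the reactant or a little above it in electronic energy, and it concluded that the transition state should be late. The forecaster judged the height of the barrier from other extrusions of carbon dioxide, and it expected the acetoxy group to lower it somewhat.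

Where do the atoms stand on the way up? Barriers are counted from the minimum at the reactant end of the path; unless something else is named they are given in electronic energy, in the gas phase, at B3LYP-D3(BJ)/def2-SVP. The bond orders are of Wiberg's kind, in the IAO basis. The two ring bonds to watch are C6-C3 and C9-O7. 5% into the stretch of the path in which the bonds change, the electronic energy at B3LYP-D3(BJ)/def2-SVP in the gas phase stands at 15.7 kcal/mol above the minimum at the reactant end of the path; C6-C3 is 1.53 Å long (bond order 0.93), C9-O7 is 1.66 Å long (0.83).

Where on the path does the saddle point lie? The transition state comes at 52% of the stretch of the path in which the bonds change. The blind forecast that the transition state would be late does not hold: judged by how far the bond changes have come, the transition state is central. The same two ring bonds deserve a second look at the top of the path. 52% into the stretch of the path in which the bonds change, the electronic energy at B3LYP-D3(BJ)/def2-SVP in the gas phase stands at 41.5 kcal/mol above the minimum at the reactant end of the path; C6-C3 is 1.78 Å long (bond order 0.60), C9-O7 is 2.18 Å long (0.29).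

What does the climb cost? The calculation arrives at a barrier in electronic energy above the minimum at the reactant end of the path at B3LYP-D3(BJ)/def2-SVP in the gas phase that comes to 41.5 kcal/mol. Beside it stands a barrier in electronic energy above the minimum at the reactant end of the path at ωB97M-V/def2-TZVP//B3LYP-D3(BJ)/def2-SVP in the gas phase that comes to 47.3 kcal/mol. The blind forecast of 40.0 kcal/mol for the barrier in electronic energy above the minimum at the reactant end of the path at B3LYP-D3(BJ)/def2-SVP in the gas phase lies 1.5 kcal/mol under the calculated value and counts as a hit.

Now the sequence of the two ring bonds. C9-O7 reaches half of its change at 41% of the stretch of the path in which the bonds change, and C6-C3 reaches half of its change at 59% of that stretch. The blind forecast that C9-O7 would change before C6-C3 along the path holds: along the path C6-C3 lags behind C9-O7.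

One question remains, the shape of the whole path. The forecast that the path would run in one stage holds: the path has a single stage.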